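Question: which bonds change in the step below, and how high is its barrier?

The reactant places a formally positive nitrogen, a ketone carbonyl and a methyl group on the same carbon: `C[N+:2](C)([C@@H:4](C(=O)C(F)(F)F)[CH3:7])[O-:6]>>O=C(C(F)(F)F)[CH:4]=[CH2:7].C[N:2](C)[OH:6]`. The step drawn here, read from left to right, is a Cope elimination.

The reactant is one neutral molecule with two formal charges on neighbouring atoms, plus on N2 and minus on O6. N2 bears two methyl groups and O6, and its fourth bond runs to C4. C4 is a stereocentre as drawn: it bears N2, one hydrogen, the carbonyl carbon and C7. The carbonyl carbon carries a trifluoromethyl group on its other side. C7 is a methyl carbon, and H7 is one of its three hydrogens. O6 and H7 belong to the same molecule, linked through N2, C4 and C7. In the transition state the ketone carbonyl lies s-cis to the forming C7-C4 double bond.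

Four bonds change. H7-C7 breaks and H7-O6 forms, in the same step in which C4-N2 breaks and C7-C4 rises to a double bond. The reactant falls into two neutral molecules. One is `[CH2:7]=[CH:4]C(=O)C(F)(F)F`, a ketone with a new carbon-carbon double bond: C4 now bears one hydrogen, the carbonyl carbon and C7, and C7 bears two hydrogens. The other is `C[N:2](C)[OH:6]`, in which N2 bears its two methyl groups and O6 with no formal charge, and O6 now bears the former H7.

Geometries from B3LYP-D3(BJ)/def2-SVP; on them electronic energies in the gas phase, barriers from the reactant at its lowest located minimum. At M06-2X/def2-TZVP this step's barrier is 23.6 kcal/mol, at ωB97M-V/def2-TZVP 24.9 kcal/mol: a move by +1.3 kcal/mol. Eight of ten of the 58 steps of its class computed alike show a move between -1.0 kcal/mol and 0.0 kcal/mol, with a median of -0.7 kcal/mol: this step lies over the upper end of that span. Add the class's median to a barrier at M06-2X/def2-TZVP: in eight of ten or more of these steps the sum lay within 0.7 kcal/mol of the barrier at ωB97M-V/def2-TZVP; on a next step of the class allow for as much. On this step itself 23.6 kcal/mol with the median added gives 22.9 kcal/mol, 2.0 kcal/mol from the 24.9 kcal/mol at ωB97M-V/def2-TZVP: outside that allowance; taken as it is, the barrier at M06-2X/def2-TZVP misses that at ωB97M-V/def2-TZVP by 1.3 kcal/mol; this step is itself among the 58 steps counted.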